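How high is the barrier that separates the two forms of this amide, and what does the molecule do on its way across? The structure is `[O:4]=[C:5]([NH:2][c:7]1c2c(cccc2)ccc1)[CH2:6][N:1](Cc1ccco1)Cc1ccccc1`. The motion is a rotation about the carbon-nitrogen bond of an N-aryl amide. The amide carbon C5 carries the carbonyl oxygen O4 and the methylene carbon C6, and its neighbour N2 carries the hydrogen H2 and the ring carbon C7. The bond C5-N2 is the axis of the motion, and those four atoms are the ones that sit directly on it. C7 belongs to a naphthalene ring system and is joined to N2 at a position beside the ring fusion. C6 leads on to the tertiary amine nitrogen N1, which holds a benzyl group and a furylmethyl group, each a methylene link to an aromatic ring. These two arms lie away from the axis, beyond C6, while the naphthalene ring stands at N2 itself. The drawing gives atoms and bonds alone and leaves the arrangement in space open. Both geometries and energies were computed with a neural network potential, OrbMol v2. Which group on N2 faces O4 at each end of the motion? What path do the torsions about C5-N2 take? Does the axis bond stretch on the way up, and does N2 keep its geometry? Do the groups on either side of the axis stay still, or do they turn with it? How do the two ends compare in energy? C7 and H2 trade places: C7 is on the side of O4 at the start, H2 at the end. The torsion angle O4-C5-N2-C7 is about 5° at the start, -59° at the transition state and about -175° at the end. At the saddle point the torsion O4-C5-N2-H2 comes to 74°; it is about 175° at the start and about 0° at the end. At the transition state both groups on N2 lean toward O4, one on each face of the carbonyl plane. The potential stands in for ωB97M-V with def2-TZVPD. Attention then passes to the bond lengths and to the atom N2. At the start C5-N2 is 1.37 Å, at the saddle point 1.45 Å, at the end 1.37 Å. The angle sum at N2 moves from 359° through about 340° in the transition structure to 360°. At the transition state C5-O4 measures 1.20 Å; it is 1.21 Å at the start and 1.22 Å at the end. The neighbouring torsion comes next. At the start the torsion O4-C5-C6-N1 is about -30°, at the saddle point -3°, at the end about 35°. The group joined through C5-C6 turns as well, and the group joined through N2-C7 turns as well. The energies come last. Gas-phase electronic energy is meant, counted from the starting form. The path passes over a saddle point 14.7 kcal/mol above the start. One starting conformer underlies the barrier. End minus start is 0.3 kcal/mol, too little to call one the lower. Only one of the two ways over the top was calculated.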